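Look at the two rings as drawn: `N#CC[C:3]1=[CH:2][C@@H:4](c2ccccc2)[N:8]=[N:7][CH2:6]1` and `CCC(=O)[C:3]1=[CH:2][C@@H:4](c2ccccc2)[N:8]=[N:7][CH2:6]1`. Each is a six-membered ring with two adjacent nitrogens joined by a double bond. In both, C4 carries a phenyl group and is bonded to N8, while C6 is a ring methylene bonded to N7. The only difference is the group on C3. This carbon has no bond to nitrogen, but it is bonded to C6, an atom that will lose its bond to nitrogen. In the cyanomethyl member, a methylene stands between the cyano group and C3. In the propanoyl member, the carbonyl carbon sits directly on C3.

The cyanomethyl member reacts as `N#CC[C:3]1=[CH:2][C@@H:4](c2ccccc2)[N:8]=[N:7][CH2:6]1>>N#CC[C:3](/[CH:2]=[CH:4]/c1ccccc1)=[CH2:6].[N:8]#[N:7]`, and the propanoyl member makes the same bond changes. C4-N8 and C6-N7 break, and the two nitrogens leave as dinitrogen. N7-N8 rises to a triple bond, C4-C2 and C3-C6 each rise to a double bond, and C2-C3 drops to a single bond, which leaves a diene.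

The forecaster reasoned that a carbonyl directly on C3 could share in the delocalised system growing over the four carbons of the new diene. That carbonyl should stabilise the transition state more than the reactant. The cyanomethyl group should behave nearly like an alkyl group, with its saturated spacer offering no such help. The forecaster expected the propanoyl member to have the lower barrier and guessed a figure for the gap.

The level is ωB97M-V/def2-TZVP//B3LYP-D3(BJ)/def2-SVP in the gas phase and the energies are given in electronic energy, unless something else is named; a barrier is counted from the reactant at its lowest located minimum. The blind forecast that the propanoyl member would have the lower barrier holds: the barrier in electronic energy above the reactant at its lowest located minimum at ωB97M-V/def2-TZVP//B3LYP-D3(BJ)/def2-SVP in the gas phase for the propanoyl member, 8.7 kcal/mol, is lower than that for the cyanomethyl member, 10.9 kcal/mol. On the size of the difference, the blind forecast of 1.5 kcal/mol for the gap by which the propanoyl member would lie below the other, both barriers taken in electronic energy above the reactant at its lowest located minimum at ωB97M-V/def2-TZVP//B3LYP-D3(BJ)/def2-SVP in the gas phase, came out 0.7 kcal/mol too small, which counts as a hit. From one member to the other, the barrier in electronic energy above the reactant at its lowest located minimum at ωB97M-V/def2-TZVP//B3LYP-D3(BJ)/def2-SVP in the gas phase of the propanoyl member lies 2.2 kcal/mol below that of the cyanomethyl member.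

Now for the transition states themselves. Bond orders are Wiberg bond orders in the IAO basis and charges are IAO charges, at B3LYP-D3(BJ)/def2-SVP. C6 is bonded to C3, the carbon that carries the varied group. The bond to ask about next is C6-N7. In the calculation, C6-N7 at the transition state of the propanoyl member, 1.64 Å, is shorter than that bond at the transition state of the cyanomethyl member, 1.68 Å.

C4 is joined to C3 through C2. The other breaking bond is C4-N8, and the charges on the four atoms of the two breaking bonds belong with it. The two members are about the same in the C4-N8 distance, the charge on C4, the charge on C6, the charge on N7 and the charge on N8, all at the transition state.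

Each member can also be read on its own. Within the cyanomethyl member, C6-N7 at the transition state of the cyanomethyl member, 1.68 Å, is shorter than C4-N8, 1.93 Å. For the propanoyl member, C4-N8 at the transition state of the propanoyl member, 1.92 Å, is longer than C6-N7, 1.64 Å. The transition state is early in both members.

The step ends with the open diene and dinitrogen as separate molecules. The reaction energy in electronic energy between the separate, relaxed molecules of the two sides at ωB97M-V/def2-TZVP//B3LYP-D3(BJ)/def2-SVP in the gas phase for the cyanomethyl member, -40.3 kcal/mol, is lower than that for the propanoyl member, -36.8 kcal/mol.

A second pair of barriers comes from the method that supplied the geometries. The barrier in electronic energy above the reactant at its lowest located minimum at B3LYP-D3(BJ)/def2-SVP in the gas phase for the propanoyl member, 5.2 kcal/mol, is lower than that for the cyanomethyl member, 7.5 kcal/mol.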